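`N/[N:8]=[NH+:6]/[CH2-:3].C[CH3:4]`

Let us start with the bonds. C3-C4 forms and N8-H4 forms, while C4-H4 breaks. So two bonds are made and one is given up, all in the same step. The partners are `N/[N:8]=[NH+:6]/[CH2-:3]` and `C[CH3:4]`, and what we end with is `C[CH2:4][CH2:3][NH:6][NH:8]N`.

We read the drawing slowly. In the nitrogen partner C3 is a methylene end with a formal negative charge, N6 next to it carries the formal positive charge and a hydrogen, and N8 is double-bonded to N6 and bears an amino group. In the product N8-N6 drops to a single bond. Ethane offers C4 and the hydrogen H4 that sits on it. C3 takes the carbon, N8 takes the hydrogen. At the saddle point the reacting atoms C3, N6, N8, H4 and C4 form a ring of five atoms.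

Now the energies. We need a convention, and we say it once: barriers are counted from the separated molecules; unless something else is named they are given in electronic energy, in the gas phase, at B3LYP-D3(BJ)/def2-SVP. The saddle point and the minima on both sides were optimised at B3LYP-D3(BJ)/def2-SVP, and each of the other levels is a single point on those geometries.

What is open? How high is the climb for this step? And what does each of the other levels do to that number, starting from the geometry's own level?

We take the shifts, one level after another. For the same functional and basis set without the correction term, in electronic energy in the gas phase, the change from B3LYP-D3(BJ)/def2-SVP to B3LYP/def2-SVP//B3LYP-D3(BJ)/def2-SVP raises the barrier, counted from the separated molecules, by 4.9 kcal/mol. Next on the board, in electronic energy in the gas phase, the change from B3LYP-D3(BJ)/def2-SVP to M06-2X/def2-TZVP//B3LYP-D3(BJ)/def2-SVP raises the barrier, counted from the separated molecules, by 3.5 kcal/mol. For the remaining level, in electronic energy in the gas phase, the change from B3LYP-D3(BJ)/def2-SVP to ωB97M-V/def2-TZVP//B3LYP-D3(BJ)/def2-SVP raises the barrier, counted from the separated molecules, by 3.2 kcal/mol.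

With the shifts written down, we put the barriers themselves beside them. From the geometry's own level we have a 39.4 kcal/mol barrier in electronic energy above the separated molecules at B3LYP-D3(BJ)/def2-SVP in the gas phase. The calculation then gives a 44.3 kcal/mol barrier in electronic energy above the separated molecules at B3LYP/def2-SVP//B3LYP-D3(BJ)/def2-SVP in the gas phase. The third entry is a 42.9 kcal/mol barrier in electronic energy above the separated molecules at M06-2X/def2-TZVP//B3LYP-D3(BJ)/def2-SVP in the gas phase. We close the column with a 42.6 kcal/mol barrier in electronic energy above the separated molecules at ωB97M-V/def2-TZVP//B3LYP-D3(BJ)/def2-SVP in the gas phase.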